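Notes to self on this step. Reactant end of the path: two separate molecules, every bond still as drawn on the left of the scheme. The reaction as drawn: `C[C:4]#[N+:9][S-:3].CC/[CH:7]=[CH:5]/C=O>>CC[C@H:7]1[S:3][N:9]=[C:4](C)[C@@H:5]1C=O`.

As drawn, from left to right, this step is a 1,3-dipolar cycloaddition of a nitrile sulfide to an alkene.

One molecule is `C[C:4]#[N+:9][S-:3]`. C4 carries a methyl group and is triple-bonded to N9. N9 has the formal positive charge and is bonded to S3, which has the formal negative charge. The other molecule is `CC/[CH:7]=[CH:5]/C=O`. Its double bond is C5-C7, drawn trans. C7 carries an ethyl group and C5 carries a formyl group.

Now the right-hand side. The molecule there has a five-membered ring, made of one sulfur, one nitrogen and three carbons, and it has no formal charges. Going round it: C7, S3, N9, C4, C5, and back to C7. Two new bonds form: C4-C5 joins the methyl-bearing carbon to the formyl-bearing carbon, and S3-C7 joins sulfur to the ethyl-bearing carbon. C5-C7 drops to a single bond. C4-N9 is a triple bond on the left and a double bond in the ring.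

What is open? Where along the path does the transition state lie, and how high is it? Do C4-C5 and S3-C7 change together or one after the other? Is there an intermediate on the way?

For the numbers: what follows is electronic energy at B3LYP-D3(BJ)/def2-SVP in the gas phase wherever nothing else is named, with each barrier counted from the complex of the two partners. On the bonds, the bond orders are of Wiberg's kind, in the IAO basis and the charges are IAO charges.

The atoms to watch are C4 and C5, and S3 and C7, the ends of the two bonds to come. In the calculation, at 3% of the stretch of the path in which the bonds change the electronic energy at B3LYP-D3(BJ)/def2-SVP in the gas phase is 3.7 kcal/mol above the complex of the two partners, with C4-C5 at 2.82 Å (bond order 0.03), S3-C7 at 2.92 Å (0.10).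

Next to look at is the top of the climb. The transition state lies at 44% of the stretch of the path in which the bonds change, and judged by how far the bond changes have come, the transition state is early. The climb to it comes out as a 10.5 kcal/mol barrier in electronic energy above the complex of the two partners at B3LYP-D3(BJ)/def2-SVP in the gas phase. Beside that stands a 12.6 kcal/mol barrier in electronic energy above the complex of the two partners at ωB97M-V/def2-TZVP//B3LYP-D3(BJ)/def2-SVP in the gas phase.

Now the two new bonds side by side, each measured against its own change. C4-C5 reaches half of its change at 59% of the stretch of the path in which the bonds change, and S3-C7 reaches half of its change at 55% of that stretch.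

And the question of an intermediate? The path runs in one stage.

Then the same two atom pairs once more, past the saddle point: at 99% of the stretch of the path in which the bonds change the electronic energy at B3LYP-D3(BJ)/def2-SVP in the gas phase is 20.6 kcal/mol below the complex of the two partners, with C4-C5 at 1.58 Å (bond order 0.91), S3-C7 at 2.08 Å (0.87).

The point at 99% of that stretch is not the path's end: its energy stands 7.1 kcal/mol above the minimum at the product end of the path. The step has a reaction energy of -27.7 kcal/mol in electronic energy between the minima at the two ends of the path at B3LYP-D3(BJ)/def2-SVP in the gas phase. For steps of this kind the more reliable ωB97M-V/def2-TZVP puts the reaction energy about 10 kcal/mol lower than B3LYP-D3(BJ)/def2-SVP does, which would make it about -38 kcal/mol for this step.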